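The groups at the reacting atoms can be read straight off the drawing: `C[C:9]#[N+:6][CH2-:4].C[C:8]#[C:2]c1ccc([N+](=O)[O-])cc1>>C[C:9]1=[N:6][CH2:4][C:8](C)=[C:2]1c1ccc([N+](=O)[O-])cc1`. As drawn, from left to right, this step is a 1,3-dipolar cycloaddition of a nitrile ylide to an alkyne.

The ylide offers a chain of three reacting atoms, C9, N6 and C4. C9 stands at one end and bears a methyl group, and a triple bond joins it to N6. N6 stands in the middle, bears no group of its own and carries the formal positive charge. C4 stands at the other end as a methylene carbon with two hydrogens, and it carries the formal negative charge. The alkyne offers C2 and C8. C8 bears a methyl group. C2 bears a benzene ring, and that ring has a nitro group on the carbon opposite the point of attachment. Two bonds form: C9-C2 joins the methyl-bearing end of the ylide to the alkyne carbon with the benzene ring, and C4-C8 joins the methylene end to the alkyne carbon with the methyl group. New in the product is a five-membered ring with one nitrogen and no formal charges. C2-C8 is now drawn as a ring double bond, a second ring double bond runs from C9 to the nitrogen, and C4 is now the ring's methylene carbon.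

Geometries from B3LYP-D3(BJ)/def2-SVP; on them electronic energies in the gas phase, barriers from the separated molecules. From B3LYP-D3(BJ)/def2-SVP to ωB97M-V/def2-TZVP this step's barrier goes from 3.9 kcal/mol to 7.8 kcal/mol: by +3.9 kcal/mol. The class's own record, 143 steps computed alike: a median move of +2.8 kcal/mol, eight of ten from +2.2 kcal/mol to +3.5 kcal/mol: this step lies over the upper end of that span. For a next step computed alike expect the barrier at ωB97M-V/def2-TZVP within 0.7 kcal/mol of its barrier at B3LYP-D3(BJ)/def2-SVP plus the class's median: of the steps counted, eight of ten or more bear that out. On this step itself the barrier at B3LYP-D3(BJ)/def2-SVP lies 3.9 kcal/mol from the one at ωB97M-V/def2-TZVP; the median added brings it to 6.7 kcal/mol, 1.1 kcal/mol away: outside the allowance. This step is itself among the 143 steps counted.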